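`N#CC[C@@H:1]1[CH:7]=[CH:3][S:8]1>>N#CC/[CH:1]=[CH:7]/[CH:3]=[S:8]`

`Fc1ccc([C@H:1]2[CH:7]=[CH:3][S:8]2)cc1>>Fc1ccc(/[CH:1]=[CH:7]/[CH:3]=[S:8])cc1`

Read from left to right, both reactions drawn here are of one class: each is a four-electron ring opening of a 2H-thiete.

The cyanomethyl member and the 4-fluorophenyl member share one core: a four-membered ring of three carbons and one sulfur. C1 is the saturated ring carbon and carries one hydrogen and one substituent. C7 and C3 are joined by the ring's double bond, and S8 closes the ring between C3 and C1.

The bond changes on this core are the same in both reactions. S8-C1 breaks, and no bond forms between atoms that were previously apart. S8-C3 rises to a double bond, C7-C1 rises to a double bond, and C3-C7 drops to a single bond.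

One group differs, the substituent on C1. In the cyanomethyl member it is a methylene carbon bearing a cyano group. In the 4-fluorophenyl member it is a benzene ring bonded directly to C1, with fluorine on the ring carbon opposite that attachment. Either way, the group sits on a reacting atom, the carbon that parts from S8.

Each product is an open chain running C1, C7, C3, S8. It ends in a carbon-sulfur double bond, and its C7-C1 double bond is drawn trans, with the group still on C1.

The geometries come from B3LYP-D3(BJ)/def2-SVP for both levels; a gap is called only where it is larger than 1.0 kcal/mol; the kind of energy and the medium stay the same throughout: electronic energy, in the gas phase; the two barriers have the same kind of zero: the reactant at its lowest located minimum.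

At B3LYP-D3(BJ)/def2-SVP, the cyanomethyl member has a barrier of 23.2 kcal/mol and the 4-fluorophenyl member one of 14.0 kcal/mol, a gap of 9.2 kcal/mol with the 4-fluorophenyl member as the lower.

The cyanomethyl member's barrier stands at 23.2 kcal/mol and the 4-fluorophenyl member's at 13.7 kcal/mol at B3LYP-D3(BJ)/def2-TZVP; the gap is 9.5 kcal/mol, and the lower barrier is the 4-fluorophenyl member's.

The change from B3LYP-D3(BJ)/def2-SVP to B3LYP-D3(BJ)/def2-TZVP moves the cyanomethyl member's barrier by 0.0 kcal/mol and the 4-fluorophenyl member's by -0.3 kcal/mol: the gap (the 4-fluorophenyl member's barrier less the cyanomethyl member's) goes from -9.2 kcal/mol to -9.5 kcal/mol and so moves by 0.3 kcal/mol.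

Across 54 counted pairs of 45 reactions in this class, a gap moves by 0.3 kcal/mol in the median where a barrier moves by 0.3 kcal/mol (sizes alone), and by 0.6 kcal/mol or less in eight pairs of ten; the order that is called at B3LYP-D3(BJ)/def2-SVP, in 37 pairs, stands at B3LYP-D3(BJ)/def2-TZVP in 34, is turned round in none and is too close to call in 3; the count takes in this pair too.

When a further pair of the class is taken up, carry the gap over from B3LYP-D3(BJ)/def2-SVP to B3LYP-D3(BJ)/def2-TZVP unchanged and allow 0.6 kcal/mol, which covers eight cases of ten; a single barrier moves no further here than a gap: 0.3 kcal/mol in the median against 0.3 kcal/mol; what is counted is what the change of level does to a pair's gap, not the error of either level.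

The gap of this pair moves by 0.3 kcal/mol, which lies within the 0.6 kcal/mol that covers eight cases of ten; and the order stands: the lower barrier is the 4-fluorophenyl member's at B3LYP-D3(BJ)/def2-SVP and at B3LYP-D3(BJ)/def2-TZVP.

How often such an estimate holds was counted on some computed cases of the class; for further cases it may hold less often.

B3LYP-D3(BJ)/def2-TZVP puts the barriers too low: on the same geometries ωB97M-V/def2-TZVP gives 29.0 kcal/mol for the cyanomethyl member and 21.6 kcal/mol for the 4-fluorophenyl member.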